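Which bonds have to change in `COC(OC)/[C:6](=[CH:4]/[CH:5]=[N:9]/C)[O:2][C:1](C)=O>>COC(OC)[C:6](/[CH:4]=[CH:5]\[N:9](C)[C:1](C)=O)=[O:2]`?

The bond to make is N9-C1, and the bond to break is O2-C1. As drawn, from left to right, this step is a 1,5-shift of an acyl group from oxygen to nitrogen.

Start on the left, with one open chain that holds an enol acetate and an imine. C6 has three partners: O2, a dimethoxymethyl group and C4, to which it is double-bonded. C4 is joined by a single bond to C5, and C5 is double-bonded to N9, whose other substituent is a methyl group. O2 bears the acetyl group, in which C1 holds a carbonyl oxygen and a methyl group.

Now the right side, a ketone and an amide in one open chain. C6-O2 rises to a double bond, and C6 is the ketone carbon beside the dimethoxymethyl group. C4-C6 drops to a single bond, and C5-C4 rises to a double bond. N9-C5 drops to a single bond. N9 has three partners here: C5, a methyl group and C1, the carbonyl carbon of the amide. C5 is the alkene carbon that carries this nitrogen.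

Both levels are run on one set of geometries, from B3LYP-D3(BJ)/def2-SVP; a reaction energy is the difference between the reactant and the product, each at its lowest located minimum; electronic energies in the gas phase are used throughout.

This step's reaction energy is -9.6 kcal/mol at B3LYP-D3(BJ)/def2-SVP and -7.5 kcal/mol at ωB97M-V/def2-TZVP; the shift is +2.1 kcal/mol.

Among the 156 steps counted for this class, the same change of level shifts the reaction energy by +2.6 kcal/mol in the median, by +0.7 kcal/mol to +3.4 kcal/mol in eight of ten; this step, one of those counted, lies inside that span.

As to a further step of the class, its reaction energy at B3LYP-D3(BJ)/def2-SVP plus 2.6 kcal/mol stands for the one at ωB97M-V/def2-TZVP, with a margin of 1.9 kcal/mol, that span's farthest reach from its median; the margin tells how well the one level can stand in for the other in this class, not how accurate either is.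

Worked on this step, -9.6 kcal/mol plus 2.6 kcal/mol makes -7.0 kcal/mol, against -7.5 kcal/mol at ωB97M-V/def2-TZVP, 0.5 kcal/mol away, inside the margin.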